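Student: How high is the barrier when the pyrrole `Cc1[nH]c(N)cc1O` closes to the bicycle `CC12NC1(N)C=C2O`, and what does the transition state look like?

Let us begin with somebody who had to answer this blind. The forecaster could see the two drawn structures, the list of bonds that change, and the level and medium of the calculation. It could see no energy, no length and no bond order. With labels the step reads `C[c:6]1[nH][c:9](N)[cH:2][c:3]1O>>C[C:6]12N[C:9]1(N)[CH:2]=[C:3]2O`.

What the drawings alone say is this. C6 carries the methyl group and C9 the amino group, and both are neighbours of the ring nitrogen. C9-C6 forms across that nitrogen, so a ring of three atoms closes, made of C6, the nitrogen and C9. The remaining four carbons, C6, C3, C2 and C9, make up a ring of four atoms that shares the new bond. C3 keeps its hydroxyl group. No bond breaks.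

The forecaster reasoned that the flat ring with its amino and hydroxyl groups would give up all of its cyclic stabilisation in this closure. It thought that the product would be poor in energy as a fused pair of small rings. The forecaster concluded that the reaction should be strongly uphill, and that the barrier should be correspondingly costly. From that it inferred that the transition state should be late, with the ring closure carried on toward the product. The forecaster held that the distance between C6 and C9 should by then have closed in toward its final value.

Now to the calculation, geometry before energy. It locates a saddle point with a single imaginary frequency of 342i cm-1, and along the path the bonds change in one stage. The calculation gives C9-C6 measuring 1.85 Å at the transition state, to be set beside C9-C6 measuring 1.49 Å at the product end of the path. A word on terms: by bond order is meant the Wiberg bond order in the IAO basis, by charge the IAO charge, at B3LYP-D3(BJ)/def2-SVP. At the saddle point the calculation gives a C9-C6 bond order of 0.42 at the transition state, and C9-C6 stands at 38% of its change in bond order. Around the ring of four it gives a C3-C6 bond order of 1.19, a C3-C2 bond order of 1.46 and a C9-C2 bond order of 0.98. The charges at the two ends of the new bond are worth a look as well. The calculation gives C9 with a charge of 0.15 e at the reactant end of the path and C6 with a charge of 0.00 e. At the saddle point it gives C9 with a charge of 0.34 e at the transition state and C6 with a charge of -0.06 e.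

Here the question of height comes up, and a convention is needed: what follows is electronic energy at ωB97M-V/def2-TZVP on geometries from B3LYP-D3(BJ)/def2-SVP in the gas phase wherever nothing else is named, with each barrier counted from the minimum at the reactant end of the path. The calculation gives an 81.1 kcal/mol barrier in electronic energy above the minimum at the reactant end of the path at ωB97M-V/def2-TZVP//B3LYP-D3(BJ)/def2-SVP in the gas phase. For the step as a whole it gives a reaction energy of 65.7 kcal/mol in electronic energy between the minima at the two ends of the path at ωB97M-V/def2-TZVP//B3LYP-D3(BJ)/def2-SVP in the gas phase.

That leaves the verdicts, one by one. On the length of the new bond: the blind forecast of 1.95 Å for C9-C6 at the transition state came out 0.10 Å too long, which counts as a hit. On the character of the saddle point: the blind forecast that the transition state would be late does not hold: this is an early transition state. On the height: the blind forecast of 68.0 kcal/mol for the barrier in electronic energy above the minimum at the reactant end of the path at ωB97M-V/def2-TZVP//B3LYP-D3(BJ)/def2-SVP in the gas phase came out 13.1 kcal/mol too low.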